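What can be trusted before any calculation? Only the drawings. In `CC/[N:9]=[C:4](\C)[O:1][C:2](C)=O` the nitrogen N9 carries an ethyl group and is double-bonded to C4. C4 also carries a methyl group and O1, and O1 carries the acetyl group whose carbonyl carbon is C2. In `COC/[N:9]=[C:4](\C)[O:1][C:2](C)=O` all of this stays, with one difference: a methoxymethyl group stands on N9. For the ethyl member the whole step is `CC/[N:9]=[C:4](\C)[O:1][C:2](C)=O>>CC[N:9]([C:4](C)=[O:1])[C:2](C)=O`. N9-C2 forms and O1-C2 breaks, while C4-O1 rises to a double bond and C4-N9 drops to a single bond. The varied group stands on N9, an atom of the forming bond, and its ether oxygen is separated from N9 by one carbon.

What should such a group do to the barrier? The drawing alone leaves that open. The forecaster reasoned that the barrier would depend mainly on how nucleophilic N9 would be as it added to C2. It reasoned that the ethyl group would leave the nitrogen lone pair as available as it could be. It argued that the ether oxygen of the methoxymethyl group would pull electron density from N9 by induction and make it a poorer nucleophile. The forecaster expected the ethyl member to have the lower barrier and guessed at the size of the gap.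

What follows is electronic energy at ωB97M-V/def2-TZVP on geometries from B3LYP-D3(BJ)/def2-SVP in the gas phase wherever nothing else is named, with each barrier counted from the reactant at its lowest located minimum. The blind forecast that the ethyl member would have the lower barrier does not hold: the barrier in electronic energy above the reactant at its lowest located minimum at ωB97M-V/def2-TZVP//B3LYP-D3(BJ)/def2-SVP in the gas phase for the ethyl member, 20.0 kcal/mol, is higher than that for the methoxymethyl member, 18.2 kcal/mol. On the size of the gap, the blind forecast of 1.5 kcal/mol for the gap by which the ethyl member would lie below the other, both barriers taken in electronic energy above the reactant at its lowest located minimum at ωB97M-V/def2-TZVP//B3LYP-D3(BJ)/def2-SVP in the gas phase, came out 3.3 kcal/mol too large. How wide is the difference, counted from the ethyl member? The barrier in electronic energy above the reactant at its lowest located minimum at ωB97M-V/def2-TZVP//B3LYP-D3(BJ)/def2-SVP in the gas phase of the ethyl member lies 1.8 kcal/mol above that of the methoxymethyl member.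

A difference between two barriers leaves the transition states themselves unread. Bond orders are Wiberg bond orders in the IAO basis, at B3LYP-D3(BJ)/def2-SVP. The group stands on N9. The bond to ask about next is N9-C2, and with it the distances at both reacting bonds. The two members are about the same in the N9-C2 distance, the O1-C2 distance and the share of its change in bond order that N9-C2 has made, all at the transition state.

How far has the breaking bond O1-C2 moved in its bond order in each member? The share of its change in bond order that O1-C2 has made at the transition state of the ethyl member, 51%, is larger than that at the transition state of the methoxymethyl member, 45%.

Where along the path do the two saddle points stand? The transition state is central in both members.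

And where does the step end in each case? The reaction energy in electronic energy between the separate, relaxed molecules of the two sides at ωB97M-V/def2-TZVP//B3LYP-D3(BJ)/def2-SVP in the gas phase for the methoxymethyl member, -17.6 kcal/mol, and that for the ethyl member, -16.6 kcal/mol, are about the same.

One question remains: what barriers does the geometry's own level give? The barrier in electronic energy above the reactant at its lowest located minimum at B3LYP-D3(BJ)/def2-SVP in the gas phase for the ethyl member, 18.1 kcal/mol, is higher than that for the methoxymethyl member, 16.4 kcal/mol.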